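`C/[N+:2]([CH2-:1])=[CH:5]\C#N.C1CC1[CH:9]=[CH2:7]>>C[N:2]1[CH2:1][C@H:9](C2CC2)[CH2:7][C@H:5]1C#N`

`C/[N+:2]([CH2-:1])=[CH:5]\C#N.C[CH:9]=[CH2:7]>>C[N:2]1[CH2:1][C@@H:9](C)[CH2:7][C@@H:5]1C#N`

The two reactions shown share their class: either one, taken from left to right as drawn, is a 1,3-dipolar cycloaddition of an azomethine ylide to an alkene.

Same ylide on the left in both reactions: negative formal charge on the methylene end C1, positive formal charge on N2, a methyl group on N2, and a cyano group on C5, which is double-bonded to N2. The other molecule on the left is a terminal alkene, with C7 as its unsubstituted methylene end and C9 as the carbon that carries the substituent. Each right-hand side is one molecule, a saturated five-membered ring with one nitrogen. Going round that ring: N2, C1, C9, C7, C5, and back to N2.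

Both members have the same bond changes. C5-C7 forms and C1-C9 forms, so two bonds are present on the right that are absent on the left. C7-C9 drops to a single bond. The carbon-nitrogen double bond of the ylide is drawn single on the right, and both formal charges are gone.

The one group changed is the substituent on C9: a cyclopropyl group in the cyclopropyl member, a methyl group in the methyl member. On the left it stands on the alkene carbon C9, and on the right on the ring carbon C9. On both sides, then, it is attached directly to an atom whose bonds change.

The level B3LYP-D3(BJ)/def2-SVP and the gas phase are common to the four reaction energies; reactants and products keep the structures optimised at B3LYP-D3(BJ)/def2-SVP, where their harmonic frequencies are computed as well; a reaction energy is, for both members, the difference between the separate, relaxed molecules of the two sides, left-hand side subtracted from right-hand side; two reaction energies within 1.0 kcal/mol of each other are too close to call; otherwise the more negative one is named as the lower; in the free energies the temperature is 298.15 K and each molecule is an ideal gas at 1 atm; both reactions join two molecules into one; the entropy lost with the free motion of two molecules enters only the free energy, with a plus sign.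

In electronic energy, -55.8 kcal/mol is computed as the reaction energy of the cyclopropyl member, -56.7 kcal/mol as that of the methyl member: a difference of 0.9 kcal/mol, too close to call.

In free energy the reaction energy of the cyclopropyl member is -38.1 kcal/mol and that of the methyl member -39.3 kcal/mol, so that the methyl member lies 1.2 kcal/mol lower.

Subtracting the cyclopropyl member's reaction energy from the methyl member's gives the energy of a formal exchange: the methyl member's reaction forwards, the cyclopropyl member's backwards.

Between electronic energy and free energy the shifts in reaction energy are +17.7 kcal/mol for the cyclopropyl member, +17.4 kcal/mol for the methyl member; the difference between the two changes by 0.3 kcal/mol, from -0.9 kcal/mol to -1.2 kcal/mol.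

For 381 counted pairs from 354 reactions of the class, signs aside, the median is 18.6 kcal/mol for a reaction energy's shift and 0.5 kcal/mol for a difference's change, and 1.0 kcal/mol bounds the change in eight pairs out of ten; ranking is possible in electronic energy for 298 pairs: in free energy the ranking comes out the same in 278, opposite in none, too close to call in 20; the pairs counted for the class include this pair.

If a pair is a new one of this class, take the difference in free energy to be its value in electronic energy: within 1.0 kcal/mol of that value eight times out of ten; the lower member stays the lower in 278 of 298 pairs that can be ranked; for a single reaction energy the median shift is 18.6 kcal/mol: at least twice a difference's 0.5 kcal/mol; what is measured is the change of the kind of energy, not the error of the harmonic treatment.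

For this pair the rule is off by 0.3 kcal/mol, a miss within the 1.0 kcal/mol that covers eight pairs in ten; in electronic energy no lower member can be named, while in free energy the methyl member lies lower.

How often such an estimate holds was counted on some computed cases of the class; for further cases it may hold less often.

On the same geometries the more reliable ωB97M-V/def2-TZVP gives electronic reaction energies of -63.7 kcal/mol for the cyclopropyl member and -64.1 kcal/mol for the methyl member.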